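In `[BH3-:4][NH2+:9]C1CC1`, N9 carries a cyclopropyl ring, H9, a second hydrogen and the boron atom B4, and B4 carries H4 and two further hydrogens; N9 bears a formal positive charge and B4 a formal negative one. In `C[C:1](=[O:8])c1ccoc1`, the carbonyl carbon C1 stands between a methyl group and a furan ring, and O8 is doubly bonded to C1. The reaction as drawn is `C1CC1[NH2+:9][BH3-:4].C[C:1](c1ccoc1)=[O:8]>>C1CC1[NH:9][BH2:4].C[C@@H:1](c1ccoc1)[OH:8]`. H4 moves from B4 to C1, and H9 moves from N9 to O8: B4-H4 and H9-N9 break, while H4-C1 and H9-O8 form. C1-O8 drops to a single bond. The step drawn here, read from left to right, is a transfer of two hydrogens from an amine borane to a carbonyl group.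

How high is the saddle point of this step? Which number does the height become when one kind of energy replaces another? Here the level is ωB97M-V/def2-TZVP//B3LYP-D3(BJ)/def2-SVP in the gas phase, energies are told in electronic energy and a barrier is measured from the separated molecules, save where something else is named. For the bare electronic energy, the calculation finds a barrier of 8.5 kcal/mol at ωB97M-V/def2-TZVP//B3LYP-D3(BJ)/def2-SVP in the gas phase, in electronic energy, above the separated molecules. Zero-point energy is the vibrational energy that a molecule keeps even in its lowest quantum state. With this term, the step has a barrier of 7.2 kcal/mol at ωB97M-V/def2-TZVP//B3LYP-D3(BJ)/def2-SVP in the gas phase, in electronic energy with zero-point energy, above the separated molecules. Enthalpy is the next kind of energy, and here the step shows a barrier of 6.5 kcal/mol at ωB97M-V/def2-TZVP//B3LYP-D3(BJ)/def2-SVP in the gas phase, in enthalpy, above the separated molecules. The harmonic free energy brings a barrier of 20.0 kcal/mol at ωB97M-V/def2-TZVP//B3LYP-D3(BJ)/def2-SVP in the gas phase, in free energy (harmonic, 1 atm), above the separated molecules. At B3LYP-D3(BJ)/def2-SVP in the gas phase, free energy (harmonic, 1 atm) in place of electronic energy raises the barrier, counted from the separated molecules, by 11.5 kcal/mol. Treating the low modes after Grimme gives a barrier of 20.9 kcal/mol at ωB97M-V/def2-TZVP//B3LYP-D3(BJ)/def2-SVP in the gas phase, in free energy (low modes after Grimme, 1 atm), above the separated molecules. The choice of standard state is the remaining setting. Under the harmonic treatment, it gives a barrier of 18.1 kcal/mol at ωB97M-V/def2-TZVP//B3LYP-D3(BJ)/def2-SVP in the gas phase, in free energy (harmonic, 1 M), above the separated molecules. With the low modes after Grimme, the same choice gives a barrier of 19.0 kcal/mol at ωB97M-V/def2-TZVP//B3LYP-D3(BJ)/def2-SVP in the gas phase, in free energy (low modes after Grimme, 1 M), above the separated molecules.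

Where does the step lead? The path ends with a -10.6 kcal/mol reaction energy at B3LYP-D3(BJ)/def2-SVP in the gas phase, in electronic energy, between the minima at the two ends of the path. The same minima have a -12.3 kcal/mol reaction energy at ωB97M-V/def2-TZVP//B3LYP-D3(BJ)/def2-SVP in the gas phase, in electronic energy, between the minima at the two ends of the path.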